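In the step `CC(=O)[C:7]1=[CH:9][C@:11]2(C(F)(F)F)[CH:5]=[CH:8][C@H:4]1[C:6](=O)[O:1]2>>O=[C:6]=[O:1].CC(=O)[c:7]1[cH:4][cH:8][cH:5][c:11](C(F)(F)F)[cH:9]1`, which bonds between the labelled atoms have to be broken and made, and what is each molecule on the two sides?

The step drawn here, read from left to right, is a retro-Diels-Alder loss of carbon dioxide from the bicyclic adduct of a 2-pyrone and an alkyne.

Two bonds have to break, C4-C6 and C11-O1, and the drawing marks no new link between atoms that were apart on the left. The new bonds on the product side are multiple bonds between atoms already joined.

The reactant is a single bicyclic lactone. Its skeleton is a six-membered carbon ring with two drawn double bonds, and a lactone bridge of two atoms spans that ring. Ring carbon C4 bears one hydrogen and the carbonyl carbon C6. Ring carbon C11 bears the trifluoromethyl group and the ring oxygen O1. C6 carries a carbonyl oxygen and is singly bonded to O1, which closes the lactone. C7, joined to C4, bears the acetyl group and is double bonded to C9, which bears one hydrogen and is joined to C11. C5 and C8 are the other double-bonded pair, each with one hydrogen, C5 joined to C11 and C8 joined to C4.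

The right side has two molecules. Carbon dioxide consists of C6, O1 and the carbonyl oxygen of C6, and in it O1-C6 rises to a double bond. The second product is a ketone whose benzene ring is built from the six ring carbons. In that ring C4-C8, C4-C7, C5-C11 and C11-C9 gain double-bond character, while C8-C5 and C7-C9, double in the adduct, are now ring bonds of the benzene ring. The acetyl group on C7 and the trifluoromethyl group on C11 stand meta to each other, with C9 between them.

All energies are electronic energies in the gas phase; each reaction energy is taken between the separate, relaxed molecules of the two sides; the geometries come from B3LYP-D3(BJ)/def2-SVP and stay the same at both levels.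

For this step the calculation gives a reaction energy of -47.7 kcal/mol at M06-2X/def2-TZVP and of -45.1 kcal/mol at ωB97M-V/def2-TZVP; the shift is +2.6 kcal/mol.

Among the 367 steps counted for this class, the shift has a median of +2.7 kcal/mol, eight of ten from +2.4 kcal/mol to +3.2 kcal/mol; this step is among those counted and lies inside that span.

With a further step of this class in hand, the estimate of the reaction energy at ωB97M-V/def2-TZVP is the value at M06-2X/def2-TZVP plus 2.7 kcal/mol, allowing 0.5 kcal/mol, as far as that span reaches from the median; it is the shift's spread that the margin measures: how near either level comes to the true value is another matter.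

This step by the rule: -47.7 kcal/mol plus 2.7 kcal/mol comes to -45.0 kcal/mol; at ωB97M-V/def2-TZVP the calculation gives -45.1 kcal/mol; 0.1 kcal/mol apart, inside the margin.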